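`C[C:2](O)=[O:1].N[N:7](N)[CH3:9]`

Look first at the ring of four atoms at the saddle point: C2, O1, C9 and N7. Where do these atoms come from? C2 and O1 are the carbonyl carbon and the carbonyl oxygen of `C[C:2](=[O:1])O`. N7 is the central nitrogen of `[CH3:9][N:7](N)N`, and C9 is the methyl carbon attached to it. What has to happen on the way to `[CH3:9][O:1][C@@:2](C)(O)[N:7](N)N`? You can read that off the drawings. N7-C2 forms, and C9-O1 forms. C9-N7 breaks, and C2-O1 drops to a single bond. So the methyl group leaves nitrogen for oxygen, and the nitrogen binds to the carbon that held the double bond. All of this happens in one step.

Where do the structures come from? The saddle point and the minima on both sides were optimised at B3LYP-D3(BJ)/def2-SVP, in gas phase. Every other level you meet today is a single point on those structures. That leaves two open questions. How high is the barrier at the level of the optimisation? And what number does each of the other levels give?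

Before any number, fix the convention: barriers are counted from the separated molecules; unless something else is named they are given in electronic energy, in the gas phase, at B3LYP-D3(BJ)/def2-SVP. Start with the level that produced the structures, where the calculation arrives at a barrier in electronic energy above the separated molecules at B3LYP-D3(BJ)/def2-SVP in the gas phase that comes to 66.6 kcal/mol. What does the first single point give? It comes out as a barrier in electronic energy above the separated molecules at B3LYP/def2-SVP//B3LYP-D3(BJ)/def2-SVP in the gas phase that comes to 73.7 kcal/mol. The second single point brings a barrier in electronic energy above the separated molecules at M06-2X/def2-TZVP//B3LYP-D3(BJ)/def2-SVP in the gas phase that comes to 73.2 kcal/mol. And the third? There you get a barrier in electronic energy above the separated molecules at ωB97M-V/def2-TZVP//B3LYP-D3(BJ)/def2-SVP in the gas phase that comes to 72.0 kcal/mol.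

Now set each of these against the level of the optimisation, in the same order. What does the dispersion term do here? At B3LYP-D3(BJ)/def2-SVP, in electronic energy, the D3(BJ) dispersion term lowers the barrier, counted from the separated molecules, by 7.1 kcal/mol. And the next level? Set against B3LYP-D3(BJ)/def2-SVP, M06-2X/def2-TZVP//B3LYP-D3(BJ)/def2-SVP raises the barrier, counted from the separated molecules, by 6.6 kcal/mol, both in electronic energy in the gas phase. What about the last one? Set against B3LYP-D3(BJ)/def2-SVP, ωB97M-V/def2-TZVP//B3LYP-D3(BJ)/def2-SVP raises the barrier, counted from the separated molecules, by 5.4 kcal/mol, both in electronic energy in the gas phase.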